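`C/[C:8](O)=[CH:1]/[CH:3]=[C:6](N)N`

Which bonds have to be made and broken among C8, C1, C3 and C6 in `C/[C:8](O)=[CH:1]/[CH:3]=[C:6](N)N>>C[C@@:8]1(O)[C:6](N)(N)[CH:3]=[CH:1]1`? This step is classed by the bonds that change in it: a carbon-carbon bond forms, a carbon-carbon single bond becomes a double bond and two carbon-carbon double bonds become single bonds; the other members are steps that start from one molecule, taken from a public data set and computed anew, that share this pattern. For the class it counts which bonds change and which of them share an atom, nothing else in the molecule; no member has more than 10 non-hydrogen atoms.

What does the reactant look like? It is an open chain of four carbons in the order C8, C1, C3, C6, with a methyl group attached at the C8 end. Double bonds are drawn between C8 and C1 and between C3 and C6. The single bond C3-C1 joins them, so the four carbons form one conjugated unit.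

What sits at these four atoms? C8 carries the methyl group and a hydroxyl group. C6 carries two amino groups. C1 and C3 carry one hydrogen each. The oxygen and the two nitrogens therefore stand at opposite ends of the chain.

Which bonds change, and how? C6-C8 forms and joins the two chain ends. C6-C3 drops to a single bond. C3-C1 rises to a double bond. C8-C1 drops to a single bond. One bond forms and none breaks.

What is new in the product? The product `C[C@:8]1(O)[CH:1]=[CH:3][C:6]1(N)N` is a four-membered carbon ring with one double bond. C8 now bears its methyl and hydroxyl groups on two ring bonds and is a stereocentre as drawn. C6 bears its two amino groups on two ring bonds.

The geometries come from B3LYP-D3(BJ)/def2-SVP; the barriers, electronic energies in the gas phase, count from the minimum at the reactant end of the path. The barrier of this step: 61.5 kcal/mol at M06-2X/def2-TZVP; 59.7 kcal/mol at ωB97M-V/def2-TZVP; the move, -1.8 kcal/mol. Eight of ten of the 388 steps of its class computed alike show a move between -1.9 kcal/mol and -1.1 kcal/mol, with a median of -1.5 kcal/mol: this step lies inside that span. What carries over to a next step computed alike is the barrier at M06-2X/def2-TZVP plus the class's median, with an allowance of 0.4 kcal/mol, as an estimate of the barrier at ωB97M-V/def2-TZVP: eight of ten or more of the counted steps lay inside. If nothing is added, this step's barrier at M06-2X/def2-TZVP is 1.8 kcal/mol off the one at ωB97M-V/def2-TZVP; with the median added the sum reads 60.0 kcal/mol and misses by 0.3 kcal/mol: within the allowance. The 388 steps counted include this step.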